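This case can be read from its drawing before any energy enters the discussion. The reaction is `CC(C)[O-:4].CC(C)[S@+:6](C)[CH3:8]>>CC(C)[O:4][CH3:8].CC(C)[S:6]C`. On the left, O4 carries the formal negative charge and is bonded to the central carbon of an isopropyl group. S6 carries the formal positive charge and is bonded to three carbons: the central carbon of a second isopropyl group, the carbon of a methyl group that stays on sulfur, and C8, which is a methyl carbon as well. Each side of the arrow holds two species: an anion and a cation on the left, two uncharged molecules on the right, and the formal charges cancel on each side. On the right, O4 is bonded to C8 and to its isopropyl group, and S6 keeps its isopropyl group and the other methyl group. Reading across the arrow, the methyl group C8 passes from sulfur to oxygen. The drawing names two bonds that change: O4-C8 forms and C8-S6 breaks. The isopropyl groups stay on their heteroatoms, and no bond within them changes.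

The step drawn here, read from left to right, is a bimolecular nucleophilic substitution at an onium salt by an anion.

What lies between the two ends of the arrow has to come from the calculation. Unless something else is named, an energy here is an electronic energy at B3LYP-D3(BJ)/ma-def2-SVP (with p functions on hydrogen) in a conductor-like polarizable continuum model of acetonitrile, and a barrier is counted from the complex of the two partners; the geometries were optimised in that medium too. Charges are IAO charges and bond orders are Wiberg bond orders in the IAO basis.

The atoms to watch are O4, C8 and S6, and with them the two bonds that C8 shares with its old and new neighbours. The calculation finds that 26% into the stretch of the path in which the bonds change, the electronic energy at B3LYP-D3(BJ)/ma-def2-SVP (with p functions on hydrogen) in a conductor-like polarizable continuum model of acetonitrile stands at 15.4 kcal/mol above the complex of the two partners; O4-C8 is 2.25 Å long (bond order 0.22), C8-S6 is 2.09 Å long (0.71).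

Where does the transition state lie? The transition state comes at 35% of the stretch of the path in which the bonds change.

How high does it stand? The path has a 16.2 kcal/mol barrier above the complex of the two partners, in electronic energy at B3LYP-D3(BJ)/ma-def2-SVP (with p functions on hydrogen) in a conductor-like polarizable continuum model of acetonitrile. Right beside it stands a 21.1 kcal/mol barrier above the complex of the two partners, in electronic energy at ωB97M-V/def2-TZVP//B3LYP-D3(BJ)/ma-def2-SVP (with p functions on hydrogen) in a conductor-like polarizable continuum model of acetonitrile.

Is this transition state early or late? Early or late is judged here by the bond orders: on average the two forming and breaking bonds have come 34% of their way at the transition state (early under 40%, late over 60%), which makes it early; the place on the way, in per cent of the stretch, is a second measure. For the route as a whole, the path has a single stage.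

C8 is the atom to look at once more, through its two bonds O4-C8 and C8-S6. On the computed path, 95% into the stretch of the path in which the bonds change, the electronic energy at B3LYP-D3(BJ)/ma-def2-SVP (with p functions on hydrogen) in a conductor-like polarizable continuum model of acetonitrile stands at 20.2 kcal/mol below the complex of the two partners; O4-C8 is 1.52 Å long (bond order 0.89), C8-S6 is 2.72 Å long (0.05). In the calculation, from the point at 95% of that stretch the energy has 13.8 kcal/mol yet to fall to the minimum at the product end of the path. The computed path has a reaction energy between the minima at the two ends of the path, in electronic energy at B3LYP-D3(BJ)/ma-def2-SVP (with p functions on hydrogen) in a conductor-like polarizable continuum model of acetonitrile that comes to -34.0 kcal/mol.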